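The ring of atoms in which the bonds change holds five atoms at the transition state, and all of them can be found in the reaction as drawn: `C/[N:3]=[N+:6](\C)[N-:4]C(=O)C(F)(F)F.C=CC[CH:9]=[CH2:5]>>C=CC[C@H:9]1[N:4](C(=O)C(F)(F)F)[N:6](C)[N:3](C)[CH2:5]1`. From the nitrogen compound come N3, N6 and N4, a chain of three nitrogens. N3 carries a methyl group and is drawn with a double bond to N6. N6 carries another methyl group and a formal plus charge. N4 carries the formal minus charge and the acyl group, a carbonyl with a trifluoromethyl group on it. From the diene come C5 and C9, the two carbons of one of its double bonds. C5 is the methylene end of that double bond. C9 is the inner carbon, and it carries the side chain that leads through one methylene group to the other double bond. That other double bond has no labels and appears unchanged in the product.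

Now read the two sides of the arrow against each other. The two ends of the nitrogen chain each pick up a carbon: N3-C5 forms and N4-C9 forms, so two new bonds join the chain and the double bond into a ring. The drawing fixes the pairing: the nitrogen with the methyl group goes to the methylene end, and the nitrogen with the acyl group goes to the carbon with the side chain. N3-N6 drops to a single bond, and C5-C9 drops to a single bond. The product is a saturated five-membered ring with three nitrogens in a row and two carbons. All three nitrogens are drawn neutral there, each with the group it brought along. C9 is now a stereocentre, drawn with one configuration, and it still holds the side chain with its double bond. The path computed here runs through the endo transition state.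

No structure was relaxed in a solvent: each number there rests on single points at the gas-phase geometries and is set against the gas phase; energies are electronic, at B3LYP-D3(BJ)/def2-SVP, the barrier counted from the complex of the two partners; 0.5 kcal/mol or less counts as about the same. For reaching that endo transition state, the calculation gives a barrier of 12.6 kcal/mol in the gas phase. In acetonitrile the conductor-like model raises the barrier by 0.6 kcal/mol and SMD raises it by 0.2 kcal/mol: the second counts as about the same as in the gas phase. In toluene the conductor-like model raises the barrier by 0.3 kcal/mol and SMD lowers it by 0.4 kcal/mol: both count as about the same as in the gas phase. Between the two solvents in the conductor-like model the barrier differs by 0.3 kcal/mol, which counts as about the same. The charges are IAO charges. The labelled atoms are N3, N6 and N4 of the nitrogen chain and C5 and C9 of the reacting double bond, and at them N3-C5 and N4-C9 form, N3-N6 and C5-C9 drop to single bonds, and N6-N4 is drawn single on both sides. The labelled atoms bear 0.32 e less charge, whatever its sign, at the transition state than at the reactant end of the path. Of every 100 steps computed alike whose labelled atoms bear over 0.10 e less charge, signs aside, at the transition state, acetonitrile in the conductor-like model lowers the barrier in 31, leaves it about the same in 35 and raises it in 34: this step is one of the 34 with the higher barrier; in SMD acetonitrile leaves this step's barrier about the same.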